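Start with the drawn molecules. The diene `Cl[C:6]1=[CH:5]C[CH:9]=[CH:8]1` is a five-membered ring. Its chlorine stands on the inner carbon C6, right beside the terminus C5. The other terminus, C9, carries one hydrogen and has C8 as its neighbour. The dienophile `O=C[C:3](Br)=[CH2:1]` has two different ends: C3 carries both the bromine and the aldehyde group, while C1 is a methylene end.

Which ends can meet? Two new bonds form in every case, and they can pair up in two ways. In the meta paths C5-C3 and C9-C1 form, as in `Cl[C:6]1=[CH:5]C[CH:9]=[CH:8]1.O=C[C:3](Br)=[CH2:1]>>O=C[C@@:3]1(Br)[C@@H:5]2C[C@@H:9]([CH:8]=[C:6]2Cl)[CH2:1]1`. In the para paths C5-C1 and C9-C3 form, as in `Cl[C:6]1=[CH:5]C[CH:9]=[CH:8]1.O=C[C:3](Br)=[CH2:1]>>O=C[C@@:3]1(Br)[C@@H:9]2C[C@@H:5]([C:6](Cl)=[CH:8]2)[CH2:1]1`. In the same step C6-C8 rises to a double bond, while C5-C6, C8-C9 and C1-C3 each drop to a single bond. Each pairing comes in an endo and an exo form, giving four paths: endo meta, endo para, exo meta and exo para. The reacting atoms form a ring of six atoms at each transition state, and in all four the aldehyde's carbonyl group is s-cis to the C1-C3 double bond.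

What should the structures alone lead one to expect? The forecaster reasoned that the lone pairs of the chlorine would act as a weak donor and, mistakenly, that they would lift the orbital coefficient at the remote terminus C9; a donor on C6 lifts it at the adjacent terminus C5 instead. On that premise C9 should be the better partner for C3, which the forecaster mistook for the electron-poor end; the aldehyde in fact makes C1 the electrophilic end. The forecaster also expected that joining the doubly substituted C3 to C5 beside the chlorine would cost energy. Both arguments should favour the para paths over the meta paths. The forecaster expected that the carbonyl of an endo aldehyde would gain some stabilisation from the diene, and that this advantage would be smaller than the gap between para and meta. The barriers should therefore rise from endo para through exo para and endo meta to exo meta.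

Barriers are counted from the separated molecules; unless something else is named they are given in electronic energy, in the gas phase, at ωB97M-V/def2-TZVP//B3LYP-D3(BJ)/def2-SVP. The blind forecast that the barriers would rise in the order the endo para path, the exo para path, the endo meta path and the exo meta path holds as far as the calculation tells them apart: in rising order of the barrier in electronic energy above the separated molecules at ωB97M-V/def2-TZVP//B3LYP-D3(BJ)/def2-SVP in the gas phase: the exo para path, 10.2 kcal/mol, and the endo para path, 10.6 kcal/mol, about the same; the exo meta path, 12.1 kcal/mol, and the endo meta path, 12.4 kcal/mol, about the same.

The two para paths now stand side by side. The barrier in electronic energy above the separated molecules at ωB97M-V/def2-TZVP//B3LYP-D3(BJ)/def2-SVP in the gas phase of the exo para path and that of the endo para path lie 0.4 kcal/mol apart, which counts as about the same. The exo para path and the endo para path lie too close to name a winner.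

Between the two exo paths, the barrier in electronic energy above the separated molecules at ωB97M-V/def2-TZVP//B3LYP-D3(BJ)/def2-SVP in the gas phase of the exo para path lies 1.9 kcal/mol below that of the exo meta path. The endo meta path can be set against the exo para path as well: the barrier in electronic energy above the separated molecules at ωB97M-V/def2-TZVP//B3LYP-D3(BJ)/def2-SVP in the gas phase of the endo meta path lies 2.2 kcal/mol above that of the exo para path.

What do the transition states look like? The charges are IAO charges and the bond orders are of Wiberg's kind, in the IAO basis, at B3LYP-D3(BJ)/def2-SVP. The transition state is early in all four paths.

Each meta path joins C5 to C3 and C9 to C1. The two forming bonds have made 34% of their change in bond order on average at the transition state of the endo meta path, with a synchronicity of 0.50 at the transition state of the endo meta path. At the transition state of the endo meta path, C5-C3 is less advanced than C9-C1. On the exo side, the two forming bonds have made 34% of their change in bond order on average at the transition state of the exo meta path, with a synchronicity of 0.52 at the transition state of the exo meta path. Here too the two bonds differ: at the transition state of the exo meta path, C9-C1 is further along than C5-C3.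

Each para path joins C5 to C1 and C9 to C3. The two forming bonds have made 32% of their change in bond order on average at the transition state of the endo para path, with a synchronicity of 0.47 at the transition state of the endo para path. At the transition state of the endo para path, C5-C1 is further along than C9-C3. For the exo partner, the two forming bonds have made 32% of their change in bond order on average at the transition state of the exo para path, with a synchronicity of 0.46 at the transition state of the exo para path. The same pair of bonds gives C5-C1 is further along than C9-C3 at the transition state of the exo para path.

How is charge spread over the two dienophile carbons? The endo meta path has -0.24 e on C1 at the transition state of the endo meta path and -0.14 e on C3. The exo meta path has -0.24 e on C1 at the transition state of the exo meta path and -0.14 e on C3. The endo para path has -0.23 e on C1 at the transition state of the endo para path and -0.16 e on C3. The exo para path has -0.23 e on C1 at the transition state of the exo para path and -0.15 e on C3.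

What remains is the energy of the whole step, from the two molecules to each product. In rising order of the reaction energy in electronic energy between the separate, relaxed molecules of the two sides at ωB97M-V/def2-TZVP//B3LYP-D3(BJ)/def2-SVP in the gas phase: the exo para path, -32.4 kcal/mol, and the endo para path, -32.3 kcal/mol, and the endo meta path, -32.0 kcal/mol, and the exo meta path, -31.5 kcal/mol, about the same.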